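Two bonds have to be made in `C/[N+:1]([O-:7])=[CH:5]/C1CC1.FC(F)[C:2]#[CH:6]>>C[N:1]1[O:7][CH:6]=[C:2](C(F)F)[C@@H:5]1C1CC1`: C5-C2 and O7-C6. The step drawn here, read from left to right, is a 1,3-dipolar cycloaddition of a nitrone to an alkyne. Every pair of atoms bonded on the left stays bonded on the right, so the drawing asks for two new bonds and leaves the list of bonds to be broken empty.

The nitrone `C/[N+:1]([O-:7])=[CH:5]/C1CC1` supplies three of the reacting atoms, in the chain C5, N1, O7. N1 carries the formal positive charge and a methyl group. O7 is bonded to N1 alone and carries the formal negative charge. C5 is doubly bonded to N1 and bears one hydrogen and a cyclopropyl group, so a three-membered ring stands directly on this carbon end of the chain.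

The alkyne `FC(F)[C:2]#[CH:6]` supplies the other two reacting atoms. Its triple bond joins C2 and C6. C6 is the terminal carbon and bears one hydrogen. C2 bears the difluoromethyl group, a carbon with two fluorines and one hydrogen.

The drawing fixes how the two partners meet. The carbon end of the nitrone goes to the substituted carbon of the alkyne, as the new bond C5-C2, and the oxygen end goes to the terminal carbon, as the new bond O7-C6. The cyclopropyl group and the difluoromethyl group therefore end up on neighbouring atoms of the new ring.

In the product `C[N:1]1[O:7][CH:6]=[C:2](C(F)F)[C@@H:5]1C1CC1` a five-membered ring runs from N1 through O7, C6, C2 and C5 back to N1. C5-N1 drops to a single bond. The triple bond C2-C6 becomes a double bond, the one double bond of the ring, with the difluoromethyl group on C2 and the hydrogen on C6. N1 still bears its methyl group and is now neutral, as is O7. C5 bears its hydrogen and its cyclopropyl group and is a stereocentre, drawn as one configuration.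

At the saddle point of this step the reacting atoms C5, C2, C6, O7 and N1 form a ring of five atoms.

A bond's progress is the share made of its change in Wiberg bond order from end to end of the path; the energies, electronic, in the gas phase, at B3LYP-D3(BJ)/def2-SVP, count from the complex of the two partners. 13.7 kcal/mol up to the saddle point, -44.7 kcal/mol from end to end of the path. The saddle point has C5-C2 at 2.28 Å (bond order 0.28) and O7-C6 at 2.03 Å (bond order 0.36). There the two forming bonds have come 29% of their way on the mean; in its class, 258 steps computed alike, the median is 31% and eight of ten lie between 28% and 33%: this step lies at the lower edge of that span, within a point of its end. Cut in two at their median reaction energy, -43.2 kcal/mol, these steps part so: the more downhill half has its saddle points at a median of 29%, the other half at 32%: in this class the bonds have come less far at the saddle points of the more downhill steps; this step is of the more downhill half. Three classes, computed alike and ordered by their median reaction energies, each with that median and, behind it, the median of how far the bonds have come at its saddle points: this step's own class, 258 steps: -43.2 kcal/mol, 31%; 119 steps of the kind a [2+2] cycloaddition of two ketenes to a 4-alkylidene beta-lactone (the diketene type): -30.8 kcal/mol, 33%; 125 steps of the kind a retro-Diels-Alder loss of an alkene from a bicyclooctadiene to an arene: -4.9 kcal/mol, 51%. In this step's class the bonds have come within 3 points of the class's median in eight of ten or more of the steps: so much to allow for on a next step of the class; less far the more downhill that next step is.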